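Look with me at the reaction as drawn, and begin with the groups on and next to the reacting atoms: `CCC[C:8]1=[CH:1][C:3](=[O:5])[C:4](=[O:2])[O:7]1>>CCC[C:8]([CH:1]=[C:3]=[O:5])=[O:7].[C-:4]#[O+:2]`. What do you see on the left? One five-membered ring, built from C8, C1, C3, C4 and O7. C8 carries a straight propyl chain, the one carbon substituent on the ring. C1 carries a hydrogen and shares the ring's carbon-carbon double bond with C8. C3 stands next to C1 and bears the ketone oxygen O5. C4 bears the carbonyl oxygen O2 and is joined to the ring oxygen O7, and these atoms make up the ester link of the ring. C3 and C4 are neighbours, so the two carbonyl groups stand side by side. O7 bridges C4 and C8, the carbon with the propyl chain.

As drawn, from left to right, this step is a loss of carbon monoxide from a furan-2,3-dione to an alpha-oxoketene.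

Now walk through the step with me. Which bonds break? Two of them, O7-C4 and C4-C3, and you will notice that both end on C4. Does any bond form between atoms that were apart? None does. Cut those two bonds and C4 parts from the ring with O2 still on it, as carbon monoxide, drawn with a triple bond and a formal charge on each of its two atoms.

What becomes of the rest? The ring is open, and a chain remains that runs from the propyl group through C8, C1 and C3 to O5. O7 now hangs on C8 alone, and O7-C8 rises to a double bond, which makes C8 a ketone carbon. C1-C8 drops to a single bond. C3-C1 rises to a double bond. C3-O5 is drawn as a double bond on both sides of the arrow, so C3 ends up as the central carbon of a ketene, with double bonds to C1 and to O5. C1 keeps its hydrogen, and the propyl chain stays on C8. Now count the molecules: one on the left, two on the right.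

Counted from the minimum at the reactant end of the path, the energies are electronic, at B3LYP-D3(BJ)/def2-SVP in the gas phase; how far a bond has come is measured by the share made of its change in Wiberg bond order from end to end of the path. The barrier comes to 26.9 kcal/mol, the reaction energy to +17.6 kcal/mol. The saddle point in numbers: O7-C4 2.06 Å (bond order 0.26) and C4-C3 2.07 Å (bond order 0.36). 66%: so far, on the mean, the two breaking bonds have come at the saddle point; over 158 steps of the class, computed alike, the median is 69%, and the middle eight tenths run from 65% to 74%: this step lies at the lower edge of that span, within a point of its end. Cut in two at their median reaction energy, +18.8 kcal/mol, these steps part so: the less uphill half has its saddle points at a median of 67%, the other half at 72%: in this class the bonds have come less far at the saddle points of the less uphill steps; this step is of the less uphill half. Its class beside two others computed alike, in the order of their median reaction energies; each gives that median and the median of how far the bonds have come at the saddle points: a Curtius rearrangement, 165 steps: -47.7 kcal/mol, 35%; a [3,3]-sigmatropic rearrangement of an allylic imidate to an amide (the Overman type), 90 steps: -19.1 kcal/mol, 45%; this step's class, 158 steps: +18.8 kcal/mol, 69%. Over the steps of this step's class the bond in O7-C4's place is the further along at the saddle point in 78 of every 100, the one in C4-C3's place in 0; in 22 the two are level or no call can be made; in this step O7-C4 is the further along. In this step's class the bonds have come within 5 points of the class's median in eight of ten or more of the steps: so much to allow for on a next step of the class; less far the less uphill that next step is. At the more reliable ωB97M-V/def2-TZVP the median reaction energy for the Curtius rearrangement would be about -56 kcal/mol in place of -47.7 kcal/mol.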